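`CC[C:4]#[N+:5][O-:9].CC[C:8](C)=[CH2:7]`

How far along its path does the saddle point of this step lie, and where does that stand among the steps of its class?

Start with the ring of five reacting atoms at the saddle point, C4, N5, O9, C7 and C8, and with the reaction as drawn: `CC[C:4]#[N+:5][O-:9].CC[C:8](C)=[CH2:7]>>CC[C:4]1=[N:5][O:9][CH2:7][C@:8]1(C)CC`.

The step drawn here, read from left to right, is a 1,3-dipolar cycloaddition of a nitrile oxide to an alkene.

Take the two molecules on the left in turn. The nitrile oxide `CC[C:4]#[N+:5][O-:9]` holds the chain C4, N5, O9. C4 is joined to N5 by a triple bond and bears an ethyl group. N5 bears no group and carries a formal positive charge. O9 is joined to N5 by a single bond and carries a formal negative charge.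

The alkene `[CH2:7]=[C:8](C)CC` has its double bond between C7 and C8. C7 is a methylene end, with two hydrogens and no other group. C8 is the substituted end, and it bears a methyl group and an ethyl group.

Now lay the two ends of the chain against the two ends of the double bond. C4 is joined to C8, and O9 is joined to C7. Two bonds form: C4-C8 is one new bond and O9-C7 is the other. No bond is drawn as broken. C4-N5 goes from a triple bond to a double bond, and C8-C7 drops to a single bond. N5-O9 is drawn as a single bond on both sides of the arrow, and the formal charges on N5 and O9 are gone from the product.

In the product `CC[C:4]1=[N:5][O:9][CH2:7][C@:8]1(C)CC`, the atoms C4, N5, O9, C7 and C8 are linked in one ring, with its double bond between C4 and N5. The ethyl group stays on C4. C8 keeps its methyl group and its ethyl group, and its two ring bonds run to C4 and C7. That makes four different groups on C8, and the product is drawn with one configuration at that carbon. C7 is a ring methylene group between O9 and C8.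

At B3LYP-D3(BJ)/def2-SVP in the gas phase: electronic energies, counted from the complex of the two partners; a bond's progress is the share made of its change in Wiberg bond order between the path's two ends.

19.1 kcal/mol up to the saddle point, -34.0 kcal/mol from end to end of the path.

At the saddle point C4-C8 measures 2.22 Å (bond order 0.30) and O9-C7 measures 2.28 Å (bond order 0.25).

On the mean the two forming bonds have come 29% of their way at the saddle point; the 1,461 steps of its class computed alike show a median of 26%, eight of ten between 21% and 31%: this step lies inside that span.

Up to a reaction energy of -34.6 kcal/mol, their median, these steps make up the more downhill half, with saddle points at a median of 24%; the other half at 29%: in this class the bonds have come less far at the saddle points of the more downhill steps; this step is of the less downhill half.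

Three classes computed alike, in the order of their median reaction energies, each with that median and with the median of how far the bonds have come at its saddle points: this step's class, 1,461 steps: -34.6 kcal/mol, 26%; a six-electron ring closure of a dienylketene to a cyclohexa-2,4-dienone, 94 steps: -28.2 kcal/mol, 28%; a 1,3-shift of a silyl group from nitrogen to oxygen, 46 steps: +9.2 kcal/mol, 51%.

In this step's class the bonds have come within 5 points of the class's median in eight of ten or more of the steps: so much to allow for on a next step of the class; less far the more downhill that next step is. For steps of this kind the more reliable ωB97M-V/def2-TZVP puts the reaction energy about 10 kcal/mol lower than B3LYP-D3(BJ)/def2-SVP does, which would make it about -44 kcal/mol for this step. At ωB97M-V/def2-TZVP the median reaction energy for this step's class would be about -45 kcal/mol in place of -34.6 kcal/mol.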